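`c1coc(/[CH:6]=[CH:3]/[O:5][CH2:4][C:9]#[CH:1])c1`

C6 carries the furan ring and is double-bonded to C3. C3 holds O5, and O5 holds the methylene carbon C4. C4 in turn carries the terminal alkyne C9-C1, whose end carbon C1 bears one hydrogen. So the furan sits directly on one reacting atom, and nothing but hydrogen sits on the other end of the chain.

The reaction as drawn: `c1coc(/[CH:6]=[CH:3]/[O:5][CH2:4][C:9]#[CH:1])c1>>c1coc([C@@H:6]([CH:1]=[C:9]=[CH2:4])[CH:3]=[O:5])c1`. The step drawn here, read from left to right, is a propargyl Claisen-type [3,3]-sigmatropic rearrangement to an allene.

C6-C1 forms and O5-C4 breaks, and at the transition state the reacting atoms form a ring of six atoms. C3-O5 rises to a double bond and C6-C3 drops to a single bond. On the right, C3 carries an aldehyde group, and C1, C9 and C4 make up the allene.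

From the structures alone, what should the climb look like? The forecaster reasoned that no charges would be generated, so the barrier should be that of a typical pericyclic rearrangement. The forecaster reasoned that the saddle point would already lose part of the conjugation between the furan ring and C6-C3, so the barrier should rise slightly. The forecaster thought that the furan ring could stabilise radical or cationic character at C6 and offset part of this. The new carbonyl double bond was expected to carry the step downhill. The forecaster judged that allene formation and the lost conjugation would temper that driving force.

On to the energies. The level is ωB97M-V/def2-TZVP//B3LYP-D3(BJ)/def2-SVP in the gas phase and the energies are given in electronic energy, unless something else is named; a barrier is counted from the reactant at its lowest located minimum. The bare climb comes out as a 32.6 kcal/mol barrier in electronic energy above the reactant at its lowest located minimum at ωB97M-V/def2-TZVP//B3LYP-D3(BJ)/def2-SVP in the gas phase. The blind forecast of 30.0 kcal/mol for the barrier in electronic energy above the reactant at its lowest located minimum at ωB97M-V/def2-TZVP//B3LYP-D3(BJ)/def2-SVP in the gas phase was 2.6 kcal/mol too low.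

Now up the ladder of energy kinds, same saddle point each time. Next comes a 30.4 kcal/mol barrier in electronic energy with zero-point energy above the reactant at its lowest located minimum at ωB97M-V/def2-TZVP//B3LYP-D3(BJ)/def2-SVP in the gas phase. Then comes a 30.2 kcal/mol barrier in enthalpy above the reactant at its lowest located minimum at ωB97M-V/def2-TZVP//B3LYP-D3(BJ)/def2-SVP in the gas phase. The step next carries a 31.1 kcal/mol barrier in free energy (harmonic, 1 atm) above the reactant at its lowest located minimum at ωB97M-V/def2-TZVP//B3LYP-D3(BJ)/def2-SVP in the gas phase. The low modes get their own treatment in a 30.9 kcal/mol barrier in free energy (low modes after Grimme, 1 atm) above the reactant at its lowest located minimum at ωB97M-V/def2-TZVP//B3LYP-D3(BJ)/def2-SVP in the gas phase.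

The standard state says which reference concentration of dissolved species a free energy is counted at. Changing that reference, the harmonic treatment stands at a 31.1 kcal/mol barrier in free energy (harmonic, 1 M) above the reactant at its lowest located minimum at ωB97M-V/def2-TZVP//B3LYP-D3(BJ)/def2-SVP in the gas phase. The low-mode treatment stands at a 30.9 kcal/mol barrier in free energy (low modes after Grimme, 1 M) above the reactant at its lowest located minimum at ωB97M-V/def2-TZVP//B3LYP-D3(BJ)/def2-SVP in the gas phase.

Last, where the step leads. The path closes on a reaction energy in electronic energy between the minima at the two ends of the path at ωB97M-V/def2-TZVP//B3LYP-D3(BJ)/def2-SVP in the gas phase that comes to -18.1 kcal/mol. The same path shows a reaction energy in electronic energy between the minima at the two ends of the path at B3LYP-D3(BJ)/def2-SVP in the gas phase that comes to -17.4 kcal/mol. The two sides show a reaction energy in electronic energy between the separate, relaxed molecules of the two sides at ωB97M-V/def2-TZVP//B3LYP-D3(BJ)/def2-SVP in the gas phase that comes to -17.8 kcal/mol. The blind forecast of -12.0 kcal/mol for the reaction energy in electronic energy between the separate, relaxed molecules of the two sides at ωB97M-V/def2-TZVP//B3LYP-D3(BJ)/def2-SVP in the gas phase was 5.8 kcal/mol too high.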